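Note to self, start from the drawing: `NC1[CH2:3][CH:6]1[OH:1].[H]/[N:5]=[CH:9]\C>>C[CH:9]([NH2:5])[CH2:3]C(N)[CH:6]=[O:1]`. O1 is a hydroxyl oxygen on C6, with H1 on O1, and C6 is a member of a three-membered carbon ring. C6 also bears one hydrogen. C3 is the ring's methylene carbon, bonded to C6 and to the third ring carbon, which carries an amino group and stands next to both C3 and C6. The partner is an imine: N5 carries one hydrogen and is doubly bonded to C9, and C9 carries one hydrogen and a methyl group. In this step a carbon-carbon bond forms, a hydrogen-nitrogen bond forms, a carbon-carbon bond breaks, a hydrogen-oxygen bond breaks, a carbon-oxygen single bond becomes a double bond and a carbon-nitrogen double bond becomes a single bond; the steps of its class, steps that start from two molecules, taken from a public data set and computed anew, all share this pattern of bonds between the same elements. In the steps of one class the same bonds change and the same ones share an atom; the members have at most 10 non-hydrogen atoms. On the named atoms: C9-C3 forms, and C3-C6 breaks, which opens the three-membered ring between the methylene carbon and the hydroxyl carbon. O1-H1 breaks and N5-H1 forms in the same step. C6-O1 rises to a double bond and C9-N5 drops to a single bond. At the saddle point C3, C6, O1, H1, N5 and C9 form a ring of six atoms. New in the product, an open chain: C6 is an aldehyde carbon, N5 is an amino group on C9, and C3 links C9 to the carbon with the ring's former amino group. Measured from the separated molecules, the two barriers share one level, B3LYP-D3(BJ)/def2-SVP, which also gave geometries and harmonic frequencies; each gas counts as ideal, 1 atm, 298.15 K; in this class two molecules meet at the saddle point. From electronic to Gibbs free energy a barrier adds three changes: zero-point energy, thermal enthalpy, and entropy times minus the temperature. This step's barrier goes from 21.4 kcal/mol in electronic energy to 32.7 kcal/mol in free energy: by +11.3 kcal/mol. Taken alone the entropy term amounts to +12.6 kcal/mol; joining two freely moving molecules into one unit at the saddle point trades translation and rotation for vibration. 129 steps of the class are counted: their median correction is +11.1 kcal/mol, and four of five run from +9.9 kcal/mol to +12.4 kcal/mol; this step's correction lies inside that range. On a further step of the class add 11.1 kcal/mol to the electronic barrier and keep a margin of 1.3 kcal/mol: that held in at least four of five counted steps. On this step the rule predicts 32.5 kcal/mol, the calculation finds 32.7 kcal/mol, 0.2 kcal/mol away, inside the margin. B3LYP-D3(BJ)/def2-SVP puts this step's electronic barrier too low: on the same geometries ωB97M-V/def2-TZVP gives 31.5 kcal/mol.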